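The question is which bonds change in the reaction `CO[C:5](=O)[C@@:2]1(C)[CH:9]=[CH:3][C:8](Br)=[CH:6]1>>CO[C:5](=O)[C@H:6]1[C:2](C)=[CH:9][CH:3]=[C:8]1Br`, where the transition state lies and how high the barrier is.

Start with the reactant `CO[C:5](=O)[C@@:2]1(C)[CH:9]=[CH:3][C:8](Br)=[CH:6]1` at its end of the path. Its ring has five carbon atoms, C2, C9, C3, C8 and C6, in that sequence. C2 is the ring carbon with four carbon neighbours: the methyl carbon, the ester carbon C5, and the ring atoms C9 and C6. The ring holds two double bonds as drawn, C3-C9 and C6-C8, joined through C8-C3. Bromine stands on C8, and C6 carries one hydrogen. C3 and C9 each carry one hydrogen on both sides of the arrow. The ester group stays whole: C5 keeps its two oxygen atoms, one doubly bonded and one bearing a methyl group.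

The product `CO[C:5](=O)[C@H:6]1[C:2](C)=[CH:9][CH:3]=[C:8]1Br` carries the ester group and the hydrogen on C6, and C2 keeps its methyl group. Its double bonds are C2-C9 and C8-C3. Reading the two drawings side by side, C5-C6 forms and C5-C2 breaks. Around the ring, C2-C9 and C8-C3 rise to a double bond, and C6-C8 and C3-C9 drop to a single bond. Two things are open: where along the path the transition state stands, and what height the barrier reaches.

The step drawn here, read from left to right, is a [1,5]-sigmatropic shift of an acyl group around a cyclopentadiene ring.

The path runs in one stage. For the bonds along the path, the bond orders are of Wiberg's kind, in the IAO basis and the charges are IAO charges. For the energies, unless something else is named, barriers are counted from the minimum at the reactant end of the path and given in electronic energy, in the gas phase, at B3LYP-D3(BJ)/def2-SVP.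

The atoms to watch are C5 and the two ring carbons C2 and C6. In the calculation, 24% of the way along the stretch of the path in which the bonds change, the electronic energy at B3LYP-D3(BJ)/def2-SVP in the gas phase lies 12.9 kcal/mol above the minimum at the reactant end of the path; C5-C6 measures 2.18 Å (bond order 0.08), C5-C2 measures 1.60 Å (0.84).

C5-C2 and C5-C6 are the two bonds to read again at the top of the climb. Where does the transition state lie? The transition state comes at 57% of the stretch of the path in which the bonds change. At this saddle point, 57% of the way along the stretch of the path in which the bonds change, the electronic energy at B3LYP-D3(BJ)/def2-SVP in the gas phase lies 28.1 kcal/mol above the minimum at the reactant end of the path; C5-C6 measures 1.87 Å (bond order 0.43), C5-C2 measures 1.88 Å (0.44).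

From the point at 57% of that stretch the energy has 31.7 kcal/mol yet to fall to the minimum at the product end of the path. The calculation finds a reaction energy of -3.6 kcal/mol in electronic energy between the minima at the two ends of the path at B3LYP-D3(BJ)/def2-SVP in the gas phase.

How high is the barrier of the step? It comes out as a 28.1 kcal/mol barrier in electronic energy above the minimum at the reactant end of the path at B3LYP-D3(BJ)/def2-SVP in the gas phase. Beside it stands a 30.8 kcal/mol barrier in electronic energy above the minimum at the reactant end of the path at ωB97M-V/def2-TZVP//B3LYP-D3(BJ)/def2-SVP in the gas phase.

How far have the bond changes come at the transition state? Judged by how far the bond changes have come at the transition state, 49% on average (under 40% early, over 60% late), the transition state is central; the per cent of the stretch says where it lies on the way, which is another measure.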